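The ring of reacting atoms at the saddle point of `[H]/[N:2]=[CH:3]/CC(=C)[CH:1]([NH2:7])[CH2:4]C>>[H]/[N:7]=[CH:1]/C(=C)C[CH:3]([NH2:2])[CH2:4]C` holds six atoms: C3, C4, C1, N7, H7 and N2. In this step a carbon-carbon bond forms, a hydrogen-nitrogen bond forms, a carbon-carbon bond breaks, a hydrogen-nitrogen bond breaks, a carbon-nitrogen single bond becomes a double bond and a carbon-nitrogen double bond becomes a single bond; the steps of its class, steps that start from one molecule, taken from two public data sets and computed anew, all share this pattern of bonds between the same elements. Of a structure only the changing bonds, and which of them have an atom in common, decide on membership; 10 non-hydrogen atoms is the largest member's size. The reactant is an open chain with an imine unit at one end. In that unit, N2 carries one hydrogen and a double bond to C3, and C3 carries one hydrogen and a bond to a methylene group. This methylene group is joined to a carbon that bears a terminal methylene group by a double bond, and that carbon is joined to C1. C1 is a saturated carbon with one hydrogen, an amino group built on N7, and an ethyl group attached through its methylene carbon C4. H7 is one of the two hydrogens on N7. C4-C1 breaks and C3-C4 forms. N7-H7 breaks and N2-H7 forms. C1-N7 rises to a double bond, and C3-N2 drops to a single bond. In the product, C3 bears the ethyl group through C4 and an amino group built on N2, which holds the former H7. C1 bears one hydrogen and a double bond to N7, and N7 bears one hydrogen. In this class one molecule passes through the saddle point; level, geometries and harmonic frequencies: B3LYP-D3(BJ)/def2-SVP; an ideal gas, 298.15 K, 1 atm; barriers count from the minimum at the reactant end of the path. From electronic to Gibbs free energy a barrier adds three changes: zero-point energy, thermal enthalpy, and entropy times minus the temperature. For this step the calculation gives 64.5 kcal/mol in electronic energy and 61.4 kcal/mol in free energy: its correction is -3.1 kcal/mol. The class is counted over 39 steps: their median correction is -3.1 kcal/mol, and four in five of them fall between -4.5 kcal/mol and -2.0 kcal/mol; the step told here lies inside that range. For a further step of the class: its electronic barrier less 3.1 kcal/mol, margin 1.4 kcal/mol: enough in at least four of five counted steps. Checked on this step itself: 61.4 kcal/mol from the rule, 61.4 kcal/mol from the calculation, a distance of 0.0 kcal/mol, inside the margin. B3LYP-D3(BJ)/def2-SVP puts this step's electronic barrier too low: on the same geometries ωB97M-V/def2-TZVP gives 77.0 kcal/mol.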